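Start with the groups, and look at the reactant, `O=[c:9]1[o:5][c:7](-c2ccccc2)[n:6][n:8]1-c1cccnc1`. What do you find on the reacting atoms? C7 carries a phenyl group. N8 carries a pyridyl group, joined through a ring carbon that stands one atom away from the pyridine nitrogen. C9 carries a doubly bonded oxygen outside the ring, and that makes it the carbon of a carbonyl group. N6 and O5 carry no group at all.

Now, what holds these atoms in place? The reactant has a five-membered ring. Walk round it with me: C9 is bonded to O5, O5 to C7, C7 to N6, N6 to N8, and N8 back to C9. So what stands next to what? The pyridyl group on N8 sits right beside the carbonyl carbon C9. The phenyl group on C7 has O5 on one side and N6 on the other. O5 is the ring atom between the two carbons, C7 and C9.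

With the labels on, the step reads `O=[c:9]1[o:5][c:7](-c2ccccc2)[n:6][n:8]1-c1cccnc1>>O=[C:9]=[O:5].c1ccc([C:7]#[N+:6][N-:8]c2cccnc2)cc1`. The step drawn here, read from left to right, is a loss of carbon dioxide from a 1,3,4-oxadiazol-2(3H)-one to a nitrile imine.

What changes, then, as you go from left to right? Two bonds break, C7-O5 and N8-C9, and no bond forms. Both of them are bonds of the ring, so the ring opens and the molecule falls into two fragments.

What leaves? C9 goes off with O5 and with its carbonyl oxygen, and you have carbon dioxide, `O=[C:9]=[O:5]`. In that molecule C9-O5 rises to a double bond.

And what stays behind? You are left with the open chain of C7, N6 and N8 in `[C:7](#[N+:6][N-:8]c1cccnc1)c1ccccc1`. The bond between the two nitrogens stays in place, and the phenyl and pyridyl groups stay on the atoms that carried them in the ring. C7-N6 is drawn there as a triple bond. N6 bears a formal positive charge. N8 bears a formal negative charge, and the two cancel, so this product is neutral as drawn, just as the reactant is.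

Energies are electronic, at B3LYP-D3(BJ)/def2-SVP in the gas phase, counted from the minimum at the reactant end of the path; how far a bond has come means the share made of its change in Wiberg bond order between the path's two ends. The barrier comes to 52.5 kcal/mol, the reaction energy to +36.0 kcal/mol. The saddle point has C7-O5 at 2.31 Å (bond order 0.15) and N8-C9 at 1.76 Å (bond order 0.53). There the two breaking bonds have come 70% of their way on the mean; in its class, 44 steps computed alike, the median is 70% and eight of ten lie between 68% and 70%: this step lies at the upper edge of that span, within a point of its end. Cut in two at their median reaction energy, +37.1 kcal/mol, these steps stand so: the less uphill half has its saddle points at a median of 70%, the other half at 70%: within a point of each other: in this class the two halves do not part; this step is of the less uphill half. Its class beside two others computed alike, in the order of their median reaction energies; each gives that median and the median of how far the bonds have come at the saddle points: a gas-phase insertion of a singlet carbene into the O-H bond of a single alcohol molecule, 31 steps: -60.7 kcal/mol, 59%; a 4 pi electrocyclic ring closure of a pentadienyl cation, 55 steps: -19.9 kcal/mol, 29%; this step's class, 44 steps: +37.1 kcal/mol, 70%. In 98 of every 100 steps of this step's class the bond that stands in C7-O5's place is further along at the saddle point than the one in N8-C9's, in 0 the other way round; in 2 the two are level or no call can be made; in this step C7-O5 is the further along. Within 2 points of the median of this step's class: there lie eight of ten or more of its steps, and so much a next step of the class has to allow for.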